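The structure is `O=[S:7](=O)([N:1]1[CH2:2][CH2:6][CH:8](/[CH:5]=C/c2nc3cc(-c4ccccc4C(F)(F)F)ccc3[nH]2)[CH2:9][CH2:4]1)[CH3:3]`. Behind coordinates and energies stands OrbMol v2, which is a neural network potential. At the far end of the drawing, a phenyl ring carries a trifluoromethyl group on the carbon beside its point of attachment. This phenyl ring is bonded to the benzene part of a benzimidazole, whose imidazole ring holds an unsubstituted ring nitrogen with its hydrogen and a second ring nitrogen without one. The carbon between those nitrogens carries an alkene, and the alkene ends at C5. C5 is bonded to C8 of a piperidine ring. From C8, the ring runs through C6 and C2 to N1 on one side and through C9 and C4 to N1 on the other. These four ring carbons are methylene groups, and C8 and N1 lie opposite each other. N1 holds the sulfonyl sulfur S7, which also bears the methyl carbon C3.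

No bond forms or breaks: this is a piperidine ring moving out of its chair. The moving part is the chain C4-C9-C8-C6-C2-N1, which takes in the ring's atoms, with the long arm at C8 and the sulfonyl group at N1 attached to it. The drawing leaves several questions open. In which chair does the path begin, and where does the arm on C8 point? Must that chair be the ring's lower one? Which form does the ring reach? How does the ring's pucker change, what happens at N1, and does the sulfonyl group stay still? What does the step cost in energy?

The chair is the one in which C5 on C8 is axial. A chair with an axial group need not be the lower of the ring's two chairs. The two minima are a chair and a twist-boat. The total pucker of the ring is 0.57 Å in the chair, 0.61 Å at the top and 0.75 Å in the twist-boat. The angle sum at N1 moves from about 350° through 360° at the top to about 360°. The group joined through S7-N1 turns as well.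

Barriers start from the starting form, as gas-phase electronic energy. The step takes a climb of 7.4 kcal/mol to the saddle point. The path started from one initial conformer. Counted from the start, the final form is 4.6 kcal/mol higher. The same saddle point leaves 2.8 kcal/mol for the reverse step. The potential imitates ωB97M-V with def2-TZVPD. The path described here ends in the twist-boat, with every bond of the drawing still in place. The step stops before the other chair, which was not computed.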